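Which bonds have to be made and broken in `C[C:8](C)=[CH2:3].CN[CH2:2][NH2:4]>>[H]/[N:4]=[CH:2]\NC.C[CH:8](C)[CH3:3]`, and what does each reacting atom carry on either side of the arrow?

The steps of one class all share one pattern of changing bonds between the same elements; in this step two carbon-hydrogen bonds form, a carbon-hydrogen bond breaks, a hydrogen-nitrogen bond breaks, a carbon-nitrogen single bond becomes a double bond and a carbon-carbon double bond becomes a single bond; the members are steps that start from two molecules, taken from a public data set and computed anew. Membership goes by the changing bonds and by which of them share an atom, not by what else the molecules bear; the largest member has 10 non-hydrogen atoms.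

C8-H2 and C3-H4 have to be made, and H2-C2 and H4-N4 have to be broken. The alkene `[CH2:3]=[C:8](C)C` is isobutene: C8 is the alkene carbon that bears two methyl groups, and C3 is the methylene end of the double bond, with two hydrogens and no other substituent. The other molecule, `CN[CH2:2][NH2:4]`, is a diamine built on one methylene carbon, C2. This carbon bears H2, a second hydrogen, the amino nitrogen N4 and a methylamino nitrogen. N4 bears H4, a second hydrogen and C2. H2 is given up by C2 and taken up by C8; H4 is given up by N4 and taken up by C3. At the saddle point these reacting atoms form a ring of six atoms. C2-N4 rises to a double bond, and C8-C3 drops to a single bond. The products are the formamidine `[H]/[N:4]=[CH:2]\NC`, whose C2 now bears one hydrogen and whose N4 bears one hydrogen, and isobutane `C[CH:8](C)[CH3:3]`, whose C8 bears the former H2 and whose C3 is a methyl carbon bearing the former H4.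

The two barriers are taken from the separated molecules; one level serves throughout, B3LYP-D3(BJ)/def2-SVP, for geometries and harmonic frequencies too; free energies are for ideal gases at 1 atm each, 298.15 K; in this class two molecules meet at the saddle point. Three terms lead from the electronic barrier to the free energy of activation: zero-point energy, thermal enthalpy, and minus the temperature times the entropy, each as a change. In free energy the barrier of this step reads 44.4 kcal/mol, in electronic energy 36.5 kcal/mol: they differ by the correction, +7.9 kcal/mol. Two molecules become one unit at the saddle point, so free motion turns into vibration: the entropy term alone comes to +12.3 kcal/mol. 51 steps counted for the class: a median correction of +8.4 kcal/mol, four in five between +7.5 kcal/mol and +9.2 kcal/mol; this step's correction lies inside that range. An estimate for a further step of the class: its electronic barrier and 8.4 kcal/mol on top, give or take 0.9 kcal/mol; at least four counted steps in five bear that out. Checked on this step itself: 44.9 kcal/mol from the rule, 44.4 kcal/mol from the calculation, a distance of 0.5 kcal/mol, inside the margin. On the same geometries the more reliable ωB97M-V/def2-TZVP gives this step an electronic barrier of 46.2 kcal/mol.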